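In `C[S@:2](=O)[O:9][CH2:3][C:4](c1cccnc1)=[CH2:1]>>C[S@@:2](=O)([CH2:1][C:4](c1cccnc1)=[CH2:3])=[O:9]`, the bond to make is C1-S2 and the bond to break is C3-O9. The step drawn here, read from left to right, is a [2,3] rearrangement of an allyl sulfinate to an allyl sulfone. The reactant `[CH2:1]=[C:4]([CH2:3][O:9][S@:2](C)=O)c1cccnc1` is an ester of a sulfinic acid: S2 carries a methyl group, a doubly bonded oxygen and O9, and O9 is joined to the methylene carbon C3. C3 is bonded to C4, and C4 carries a pyridine ring and the double bond to the methylene end C1. The pyridine ring is attached at a carbon separated from the ring nitrogen by one ring carbon. The plain drawing of the reactant marks a configuration at S2. In the product `[CH2:3]=[C:4]([CH2:1][S:2](C)(=O)=[O:9])c1cccnc1`, S2 holds four groups: the methyl group, two doubly bonded oxygens and C1. The plain drawing of the product marks no configuration at S2. O9-S2 rises to a double bond. C1-C4 drops to a single bond, C4-C3 rises to a double bond, and C3 is the new methylene end. At the saddle point the reacting atoms form a ring of five atoms: S2, O9, C3, C4 and C1. Barriers are heights above the reactant at its lowest located minimum; the geometries are those optimised in the gas phase, and a solvent model enters by single-point energies on them; the barriers told here are electronic energies, all at B3LYP-D3(BJ)/def2-SVP. The barrier of this step is 35.7 kcal/mol in the gas phase, 33.6 kcal/mol in a conductor-like polarizable continuum model of toluene, and the shift is -2.1 kcal/mol. With 96 steps of this class counted, the shifts centre on a median of -1.7 kcal/mol, with eight of ten inside -2.4 kcal/mol to -1.4 kcal/mol; this step is one of the counted; it lies within that span. Turning to a further step of this class, take 1.7 kcal/mol off its barrier in the gas phase to estimate the one in the conductor-like model of toluene, the margin being 0.7 kcal/mol (so far does the span reach from its median); no error of a continuum model is in that margin, only the spread of the shift. Taking this step as the case, 35.7 kcal/mol less 1.7 kcal/mol is 34.0 kcal/mol, while the conductor-like model of toluene gives 33.6 kcal/mol; the two lie 0.4 kcal/mol apart, inside the margin; the barrier in the gas phase, left as it is, lies 2.1 kcal/mol from the value computed in the conductor-like model of toluene.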